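`FC(F)(F)c1ccc[c:2]([N+:9]#[C-:5])c1`

A: Start at C2, the ring carbon that holds the reacting group. It is bonded to N9, and N9 is joined to C5 at the outer end by a triple bond, so the group on the ring is an isocyano group.

B: What sits next to it?

A: Both ring neighbours of C2 carry hydrogen. The trifluoromethyl group stands meta to C2, with one ring carbon between its point of attachment and C2.

B: And the rest of the ring?

A: The benzene ring has six carbons, two of them substituted and four bearing hydrogen. The three fluorine atoms all sit on the one carbon of the trifluoromethyl group.

B: Write out the whole step.

A: The step is `FC(F)(F)c1ccc[c:2]([N+:9]#[C-:5])c1>>FC(F)(F)c1ccc[c:2]([C:5]#[N:9])c1`.

B: One molecule on each side, then, with the same atoms. What has to happen at C2?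

A: The C2-N9 bond breaks and the C2-C5 bond forms. Read outward from the ring, the chain runs C2, N9, C5 on the left and C2, C5, N9 on the right. The triple bond between the two outer atoms is drawn on both sides.

B: What do the formal charges do?

A: On the left N9 carries a formal plus and C5 a formal minus. On the right neither atom bears a formal charge: C5 is the carbon of a cyano group and N9 is its terminal nitrogen.

B: And the trifluoromethyl group?

A: It stays on its ring carbon, and its bonds are absent from the list of those that change. The product is a benzonitrile with that group meta to the cyano group.

B: How high is the barrier to this reordering?

A: No structure was relaxed in a solvent: each number there rests on single points at the gas-phase geometries and is set against the gas phase; energies are electronic, at B3LYP-D3(BJ)/def2-SVP, the barrier counted from the minimum at the reactant end of the path; 0.5 kcal/mol or less counts as about the same.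

B: The calculation finds a barrier of 42.3 kcal/mol in the gas phase for the step.

A: Acetonitrile raises the barrier by 0.5 kcal/mol in the conductor-like model and lowers it by 0.3 kcal/mol in SMD: both count as about the same as in the gas phase.

B: Toluene raises the barrier by 0.3 kcal/mol in the conductor-like model and lowers it by 0.2 kcal/mol in SMD: both count as about the same as in the gas phase.

A: Between the two solvents in the conductor-like model the barrier differs by 0.2 kcal/mol, which counts as about the same.

B: By charge is meant the IAO charge.

A: The labelled atoms are C2, the ring carbon bearing the group, N9, the nitrogen, and C5, the carbon at the end of the group as drawn; the C2-N9 bond breaks and the C2-C5 bond forms.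

B: At the transition state the labelled atoms bear about as much charge, signs aside, as at the reactant end of the path.

A: Of every 100 steps computed alike whose labelled atoms bear about as much charge, signs aside, at the transition state, acetonitrile in the conductor-like model lowers the barrier in 48, leaves it about the same in 35 and raises it in 17: this step is one of the 35 with about the same barrier; in SMD acetonitrile leaves this step's barrier about the same.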